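Two new bonds have to be made when `Clc1ccc([N:9]=[N+:6]=[N-:8])cc1` meets `FC(F)(F)OC[C:2]#[CH:1]`, one from N9 and one from N8, and each goes to a carbon of the drawn triple bond C2-C1. As drawn, none has to be broken outright, and C2-C1 ends up as a bond of the new ring. Reading the azide along its chain, N9 carries the chlorophenyl ring, N6 stands in the middle with a formal plus charge, and N8 is the bare end with a formal minus charge. The chlorine stands on the ring carbon opposite the one that carries N9. On the alkyne, C1 carries the hydrogen, and C2 carries the methylene that leads through oxygen to the trifluoromethyl group. The chlorine and that side chain come through unchanged, and all the new bonding happens at N9, N8, C1 and C2.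

Each end of the azide can go to either carbon, and that is the fork. One pairing joins N9 to C2 and N8 to C1, the substituted carbon at substituted nitrogen path: `Clc1ccc([N:9]=[N+:6]=[N-:8])cc1.FC(F)(F)OC[C:2]#[CH:1]>>FC(F)(F)OC[c:2]1[n:9](-c2ccc(Cl)cc2)[n:6][n:8][cH:1]1`. The other joins N9 to C1 and N8 to C2, the substituted carbon at terminal nitrogen path: `Clc1ccc([N:9]=[N+:6]=[N-:8])cc1.FC(F)(F)OC[C:2]#[CH:1]>>FC(F)(F)OC[c:2]1[n:8][n:6][n:9](-c2ccc(Cl)cc2)[cH:1]1`. Either way a five-membered ring closes, made of three nitrogens and two carbons. N6 makes no new bond on either path and ends up as the middle nitrogen of the ring. In `FC(F)(F)OCc1cnnn1-c1ccc(Cl)cc1` the chlorophenyl ring and the side chain stand on neighbouring ring atoms, and in `FC(F)(F)OCc1cn(-c2ccc(Cl)cc2)nn1` the ring carbon that keeps its hydrogen lies between them.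

A chemist who has to tell these two isomers apart asks plain things. How long are the new bonds at each transition state? How far have they come? How high is each barrier?

Take the substituted carbon at substituted nitrogen path. The optimised structure on this path has N9-C2 at 2.27 Å and N8-C1 at 2.06 Å at the transition state of the substituted carbon at substituted nitrogen path. To put a figure on how far these bonds have come, by bond order is meant the Wiberg bond order in the IAO basis, at B3LYP-D3(BJ)/def2-SVP. On that measure, N9-C2 has covered 20% of the way to its product bond order at the transition state of the substituted carbon at substituted nitrogen path, and N8-C1 has covered 26% of the way to its product bond order.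

Now the substituted carbon at terminal nitrogen path, where N9 meets C1 and N8 meets C2. The optimised structure here has N9-C1 at 2.19 Å and N8-C2 at 2.19 Å at the transition state of the substituted carbon at terminal nitrogen path. By bond order again, N9-C1 has covered 22% of the way to its product bond order, and N8-C2 has covered 22% of the way to its product bond order.

With both structures in hand, the next question is how high each path has to go. The setting, unless another is named: electronic energy, ωB97M-V/def2-TZVP//B3LYP-D3(BJ)/def2-SVP, the gas phase, with a barrier measured from the separated molecules. Both paths start from the same pair of molecules, and the calculation sets them side by side: the barrier in electronic energy above the separated molecules at ωB97M-V/def2-TZVP//B3LYP-D3(BJ)/def2-SVP in the gas phase on the substituted carbon at substituted nitrogen path, 18.1 kcal/mol, and that on the substituted carbon at terminal nitrogen path, 18.0 kcal/mol, are about the same. Put as a gap, the barrier in electronic energy above the separated molecules at ωB97M-V/def2-TZVP//B3LYP-D3(BJ)/def2-SVP in the gas phase of the substituted carbon at terminal nitrogen path and that of the substituted carbon at substituted nitrogen path lie 0.1 kcal/mol apart, which counts as about the same. What can be said of the fork at this point? The substituted carbon at terminal nitrogen path and the substituted carbon at substituted nitrogen path lie too close to name a winner.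

The two structures can still be compared bond by bond. Take the pair of new bonds within each one. N9-C2 at the transition state of the substituted carbon at substituted nitrogen path, 2.27 Å, is longer than N8-C1, 2.06 Å. Then the other pairing: N9-C1 at the transition state of the substituted carbon at terminal nitrogen path, 2.19 Å, and N8-C2, 2.19 Å, are about the same, and N9-C1 and N8-C2 are about equally far along at the transition state of the substituted carbon at terminal nitrogen path. And where do these structures stand on the way from the starting molecules to the ring? The transition state is early in both paths.

The two ring products can be set side by side as well: the reaction energy in electronic energy between the separate, relaxed molecules of the two sides at ωB97M-V/def2-TZVP//B3LYP-D3(BJ)/def2-SVP in the gas phase on the substituted carbon at substituted nitrogen path, -73.8 kcal/mol, and that on the substituted carbon at terminal nitrogen path, -74.5 kcal/mol, are about the same. The pair of barriers can also be read at the level that produced the geometries: the barrier in electronic energy above the separated molecules at B3LYP-D3(BJ)/def2-SVP in the gas phase on the substituted carbon at substituted nitrogen path, 11.5 kcal/mol, and that on the substituted carbon at terminal nitrogen path, 12.2 kcal/mol, are about the same.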